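The ring of atoms in which the bonds change has five members at the transition state, and the reaction as drawn tells you which five: `COC(=O)[C:4](C#N)=[N+:5]=[N-:7].N#C[C:3]#[C:6]C#N>>COC(=O)[C@:4]1(C#N)[N:5]=[N:7][C:6](C#N)=[C:3]1C#N`. On the left stands a diazo compound, `COC(=O)[C:4](C#N)=[N+:5]=[N-:7]`. Its carbon C4 carries a methyl ester group and a cyano group, and the atoms C4, N5 and N7 are joined in that order, with a plus charge drawn on N5 and a minus charge on N7. Its partner, `N#C[C:3]#[C:6]C#N`, is a chain of four carbons with a nitrogen at each end: the triple bond C3-C6 stands in the middle, and C3 and C6 each carry a cyano group.

Read the drawing the way you read any ring closure and pair up the ends. C4 and N7 are the two ends of the three-atom unit, and C3 and C6 are the two ends of the triple bond. Both ends of that triple bond carry the same group, so either end can meet C4 and the same ring comes out. Call the end that meets C4 by the label C3. The new bonds are then C4-C3 and N7-C6, and the product is `COC(=O)[C@]1(C#N)N=NC(C#N)=C1C#N`.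

Now count bonds around the product ring, which runs C4, N5, N7, C6, C3 and has five members. C4-N5 drops to a single bond. C3-C6 drops to a double bond. C4 now has four single bonds, to the ester carbon, the cyano carbon, N5 and C3, and it is drawn as a stereocentre. The product carries no formal charges. The ester group and the three cyano groups stay as drawn.

How high is the climb to this ring?

Each number in a solvent rests on single points at the gas-phase geometries, in electronic energy at B3LYP-D3(BJ)/def2-SVP, and is set against the gas phase; the barrier is counted from the complex of the two partners; up to 0.5 kcal/mol counts as about the same. For this ring closure the calculation gives a barrier of 22.9 kcal/mol in the gas phase. In acetonitrile the conductor-like model lowers the barrier by 0.5 kcal/mol and SMD lowers it by 0.4 kcal/mol: both count as about the same as in the gas phase. In toluene the conductor-like model lowers the barrier by 0.3 kcal/mol and SMD raises it by 0.4 kcal/mol: both count as about the same as in the gas phase. In the conductor-like model the barrier comes out about the same in acetonitrile and in toluene: 0.2 kcal/mol apart. Charges are IAO charges. The labelled atoms are C4, N5 and N7 of the diazo compound and C3 and C6 of its partner: C4-C3 and N7-C6 form, C4-N5 drops to a single bond, C3-C6 drops to a double bond, and N5-N7 is drawn as a double bond on both sides. At the transition state the labelled atoms bear 0.13 e less charge, signs aside, than at the reactant end of the path. Take 100 steps computed alike whose labelled atoms bear over 0.10 e less charge, signs aside, at the transition state: acetonitrile in the conductor-like model lowers the barrier in 31 of them, leaves it about the same in 36 and raises it in 33; this step is among the 36 with about the same barrier; in SMD acetonitrile leaves this step's barrier about the same.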